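Student: How high is the barrier when the substrate meets the anisyl azide, and how far apart are the reacting atoms at the saddle point?

Tutor: Start with the drawing: `O=C1N(c2cc3N(C(=O)COc3cc2F)C[C:3]#[CH:9])C(c2c1cc(cc2)F)=O.c1cc([N:7]=[N+:1]=[N-:8])ccc1OC>>c1(F)c(cc2N(C[c:3]3[n:7](-c4ccc(OC)cc4)[n:1][n:8][cH:9]3)C(COc2c1)=O)N1C(c2c(C1=O)ccc(c2)F)=O`. The alkyne carbon C9 bears only a hydrogen, and C3 bears the methylene group joined to a ring amide nitrogen. That amide nitrogen belongs to a six-membered ring that holds an oxygen and is fused to a benzene ring. This benzene ring carries a fluorine and an imide nitrogen. On the azide, N7 carries the anisyl ring, N1 is the central nitrogen and N8 is the terminal one. The methoxy group stands opposite N7 on the anisyl ring. The bonds that form are C9-N8 and C3-N7.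

In kind, the step is a cycloaddition of an azide to a terminal alkyne that gives the 1,5-triazole.

What would one expect from these structures? The forecaster was given the structures, the changing bonds, the method and the questions, and no number. The forecaster reasoned that the alkyne was only weakly activated. It thought the anisyl ring gave no strong polar acceleration, and it concluded that the barrier should mostly reflect the cost of bending both partners. It expected the partners to lose some contact at the transition state. It judged that placing the substituted carbon beside the aryl-bearing nitrogen would add some cost. The forecaster expected C9-N8 to be the shorter forming bond. The forecaster reasoned that C9 was unhindered, and it mistook N8 for the more nucleophilic azide end, which is in fact the substituted nitrogen N7. It expected C3-N7 to be longer because that bond would join a substituted carbon to a substituted nitrogen.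

How high is the climb to this structure?

Energies and geometries were taken from OrbMol v2, a neural network potential. The potential aims to copy ωB97M-V with def2-TZVPD. A small network trained on related steps at the potential's target DFT level corrected geometries and energies alike.

Now look at the saddle point. Its optimised structure has lengths of 2.07 Å for C9-N8 and 2.19 Å for C3-N7 at the transition state. The forecast of 2.12 Å for C9-N8 is 0.05 Å longer than the calculated value. The guess of 2.27 Å for C3-N7 is 0.08 Å longer than the calculated value. For comparison, the calculation shows C9-N8 at 1.36 Å in the path's last minimum and C3-N7 at 1.35 Å at the product end.

Lengths are one measure, and bond orders are another. GFN2-xTB provided both the charges and the Wiberg bond orders. The forming bonds show a bond order of 0.30 for C9-N8 at the saddle point and a bond order of 0.23 for C3-N7. Within the reacting alkyne and azide units, the calculation shows a bond order of 2.57 for C9-C3, a bond order of 1.46 for N7-N1 and a bond order of 2.05 for N1-N8.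

Barriers count from the complex of both partners, as gas-phase electronic energy. The calculation puts the step at a 27.4 kcal/mol barrier. The blind forecast of 24.0 kcal/mol for the barrier lies 3.4 kcal/mol under the calculated value. The whole step comes with an energy of reaction of -64.0 kcal/mol from the first minimum to the last. Only one starting arrangement and conformer of the partners was followed.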